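The question is how high the barrier of the step `O[CH2:3]/[N:9]=[CH:2]\[CH3:1]>>O[CH:3]=[N+:9]=[CH-:2].[CH4:1]` lies and how far that number differs from level to level.

C1-H3 has to form, while C1-C2 and C3-H3 have to break. C3-N9 rises to a double bond in the same step. The reactant `[CH3:1]/[CH:2]=[N:9]\[CH2:3]O` is an open chain: C3 carries the hydroxyl group and H3 and is bonded to N9, N9 is double-bonded to C2, and C2 carries the methyl carbon C1. H3 has to pass from C3 to C1, so C1 leaves as methane, `C`. The remaining fragment is `[CH-:2]=[N+:9]=[CH:3]O`, in which N9 carries a formal positive charge and C2 a formal negative charge. One molecule goes in and two come out.

This step passes through one saddle point. That saddle point and the minima on both sides of it were optimised at B3LYP-D3(BJ)/def2-SVP. Every other level in this answer is a single point on those geometries, and three such levels are to be set beside the geometry's own. What does each change of level do to the barrier of this saddle point? And what are the barriers and the reaction energies at each level? What follows is electronic energy at B3LYP-D3(BJ)/def2-SVP in the gas phase wherever nothing else is named, with each barrier counted from the minimum at the reactant end of the path.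

The shifts come first, and the names of the levels give their order. One of the three keeps the basis set of the geometry's level and the same functional name without its suffix. For that level, in electronic energy in the gas phase, the change from B3LYP-D3(BJ)/def2-SVP to B3LYP/def2-SVP//B3LYP-D3(BJ)/def2-SVP moves the barrier, counted from the minimum at the reactant end of the path, by 0.1 kcal/mol, which counts as about the same. Two levels then remain, each with a functional of its own, and both share one basis set. For the first of these, in electronic energy in the gas phase, the change from B3LYP-D3(BJ)/def2-SVP to M06-2X/def2-TZVP//B3LYP-D3(BJ)/def2-SVP raises the barrier, counted from the minimum at the reactant end of the path, by 8.3 kcal/mol. For the second, in electronic energy in the gas phase, the change from B3LYP-D3(BJ)/def2-SVP to ωB97M-V/def2-TZVP//B3LYP-D3(BJ)/def2-SVP raises the barrier, counted from the minimum at the reactant end of the path, by 7.8 kcal/mol.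

What are the barriers themselves? The starting value is an 86.5 kcal/mol barrier in electronic energy above the minimum at the reactant end of the path at B3LYP-D3(BJ)/def2-SVP in the gas phase. The level that keeps the basis set gives an 86.6 kcal/mol barrier in electronic energy above the minimum at the reactant end of the path at B3LYP/def2-SVP//B3LYP-D3(BJ)/def2-SVP in the gas phase. The first of the remaining two yields a 94.8 kcal/mol barrier in electronic energy above the minimum at the reactant end of the path at M06-2X/def2-TZVP//B3LYP-D3(BJ)/def2-SVP in the gas phase. The second of them comes out with a 94.3 kcal/mol barrier in electronic energy above the minimum at the reactant end of the path at ωB97M-V/def2-TZVP//B3LYP-D3(BJ)/def2-SVP in the gas phase.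

How far apart, finally, do the two ends of the path lie? The same four levels answer this, in the same order. The starting value here is a reaction energy of 42.5 kcal/mol in electronic energy between the minima at the two ends of the path at B3LYP-D3(BJ)/def2-SVP in the gas phase. Next stands a reaction energy of 41.3 kcal/mol in electronic energy between the minima at the two ends of the path at B3LYP/def2-SVP//B3LYP-D3(BJ)/def2-SVP in the gas phase. Then comes a reaction energy of 48.1 kcal/mol in electronic energy between the minima at the two ends of the path at M06-2X/def2-TZVP//B3LYP-D3(BJ)/def2-SVP in the gas phase. The last of the four is a reaction energy of 48.5 kcal/mol in electronic energy between the minima at the two ends of the path at ωB97M-V/def2-TZVP//B3LYP-D3(BJ)/def2-SVP in the gas phase.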